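The forecaster could see the structures, the bonds that change, the level and the medium. It saw no number of the calculation. I start from the same drawing and keep to what the drawing shows.

Here is the step as drawn: `C[N:4]=[N+:7]=[N-:9].C1CC[C:2](C2CC2)=[CH:5]C1>>C[N:4]1[N:7]=[N:9][C@@H:5]2CCCC[C@:2]12C1CC1`.

The step drawn here, read from left to right, is a 1,3-dipolar cycloaddition of an azide to an alkene.

Partner A is `C[N:4]=[N+:7]=[N-:9]`, which bears N4, N7 and N9, and partner B is `[CH:5]1=[C:2](C2CC2)CCCC1`, which bears C2 and C5.

I read the drawing atom by atom. The alkene is part of a six-membered carbon ring. C2 bears the cyclopropyl group and C5 bears a hydrogen. N4 bears the methyl group and N9 is the terminal nitrogen. Two bonds form, N4-C2 and N9-C5. The new ring runs through N4, N7, N9, C5 and C2. C2-C5 drops to a single bond, and so does N4-N7. That much is settled by the structures alone.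

Now the forecaster's reasoning, in brief. The forecaster reasoned that an alkyl azide would be a sluggish dipole. It expected no push from the alkene, since it saw no conjugating acceptor there. The forecaster concluded that the barrier above the complex would get little relief from either partner. For the geometry, the forecaster argued that the cyclopropyl-bearing C2 would be the harder carbon to reach. It also expected partial positive character to gather on C2. The forecaster inferred that N4-C2 would be the longer of the two forming bonds, and that N9-C5 would be the shorter. The forecaster pictured a central transition state. It reasoned that the alkene double bond would be only partly broken at that point, and that the dipole would be only slightly bent.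

I leave the forecast now and take the calculation, one item at a time. The optimised saddle point comes with a single imaginary frequency of 393i cm-1. Along the path the bonds change in one stage.

I take the bond to C2 now. The optimised structure has N4-C2 at 2.18 Å at the transition state. The forecast of 2.35 Å for N4-C2 is 0.17 Å longer than the calculated value.

Then the bond to C5. The same structure has N9-C5 at 2.13 Å. The forecast of 2.05 Å for N9-C5 is 0.08 Å shorter than the calculated value and counts as a hit.

For scale, I note N4-C2 at 1.48 Å at the product end of the path and N9-C5 at 1.49 Å.

Now the bonding. Bond orders are Wiberg bond orders in the IAO basis and charges are IAO charges, at B3LYP-D3(BJ)/def2-SVP. The forming bonds carry a bond order of 0.30 for N4-C2 at the transition state and a bond order of 0.38 for N9-C5. The alkene bond of partner B carries a bond order of 1.47 for C2-C5. How far has each new bond come? N4-C2 has covered 32% of the way to its product bond order, and N9-C5 has covered 39% of the way to its product bond order. The two forming bonds have made 35% of their change in bond order on average. The blind forecast that the transition state would be central does not hold: this is an early transition state.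

Which orbital pair matters here? The gap from the HOMO of partner B to the LUMO of partner A at B3LYP-D3(BJ)/def2-SVP, 5.5 eV, is smaller than the gap from the HOMO of partner A to the LUMO of partner B at B3LYP-D3(BJ)/def2-SVP, 7.6 eV. I check the charge next. Partner B has given up 0.10 e of charge at the transition state, and partner A has taken up 0.10 e of charge at the transition state.

That leaves the energies. Unless something else is named, barriers are counted from the complex of the two partners and given in electronic energy, in the gas phase, at ωB97M-V/def2-TZVP//B3LYP-D3(BJ)/def2-SVP. What does it cost to bend the two partners? The electronic distortion energy of partner B at B3LYP-D3(BJ)/def2-SVP in the gas phase, 9.7 kcal/mol, is smaller than that of partner A, 23.8 kcal/mol. Against that cost stands an electronic interaction energy of -19.0 kcal/mol between the two distorted partners at the transition state at B3LYP-D3(BJ)/def2-SVP in the gas phase. For the whole step, the calculation gives a -26.7 kcal/mol reaction energy in electronic energy between the minima at the two ends of the path at ωB97M-V/def2-TZVP//B3LYP-D3(BJ)/def2-SVP in the gas phase.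

Last comes the height of the pass. With the saddle point and the minima on both sides kept as optimised at B3LYP-D3(BJ)/def2-SVP, the barrier in electronic energy above the complex of the two partners in the gas phase comes to 20.7 kcal/mol at B3LYP-D3(BJ)/def2-SVP, 19.9 kcal/mol at B3LYP-D3(BJ)/6-31G(d), 25.5 kcal/mol at ωB97X-D/6-311+G(d,p), 24.7 kcal/mol at ωB97X-D/def2-SVP and 25.3 kcal/mol at ωB97M-V/def2-TZVP. The blind forecast of 22.0 kcal/mol for the barrier in electronic energy above the complex of the two partners at ωB97M-V/def2-TZVP//B3LYP-D3(BJ)/def2-SVP in the gas phase lies 3.3 kcal/mol under the calculated value.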